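On the left of `CO[C@@H:4]1[C:8](=O)[CH:3]=[C:1]1OC(F)(F)F>>CO/[CH:4]=[C:1](\OC(F)(F)F)[CH:3]=[C:8]=O`, a methoxy group and one hydrogen sit on C4, a carbonyl oxygen sits on C8, a trifluoromethoxy group sits on C1, and C3 carries one hydrogen. C4 is bonded to both C8 and C1, which places the carbon with the methoxy group next to the carbonyl carbon on one side and next to the carbon with the trifluoromethoxy group on the other. The reactant is a four-membered ring. Its one ring double bond joins C3 to C1. On the right the ring is gone, and a chain runs from the methoxy group through C4, C1 and C3 to C8, which keeps the carbonyl oxygen. C8-C4 breaks. C8-C3 rises to a double bond, C1-C4 rises to a double bond, and C3-C1 drops to a single bond.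

The step drawn here, read from left to right, is an electrocyclic ring opening of a cyclobutenone to a vinylketene.

For one and the same saddle point, several numbers may stand as the barrier, each correct in its own setting. How high is the barrier in the chosen setting? How far does it move when the energy of the same geometries is taken at other levels? What does a continuum medium do to it? And on which side of zero does the reaction energy lie?

For the discussion that follows, energies are given in electronic energy at ωB97M-V/def2-TZVP//B3LYP-D3(BJ)/def2-SVP in the gas phase, unless something else is named, and a barrier is counted from the reactant at its lowest located minimum. In the calculation, the step has a barrier of 24.1 kcal/mol in electronic energy above the reactant at its lowest located minimum at ωB97M-V/def2-TZVP//B3LYP-D3(BJ)/def2-SVP in the gas phase.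

The geometries come from one level, and the other levels are applied to them unchanged. With the saddle point and the minima on both sides kept as optimised at B3LYP-D3(BJ)/def2-SVP, the barrier in electronic energy above the reactant at its lowest located minimum in the gas phase comes to 19.3 kcal/mol at B3LYP-D3(BJ)/def2-SVP, 23.4 kcal/mol at M06-2X/def2-TZVP, 22.2 kcal/mol at PBE0-D3(BJ)/def2-SVP, 24.1 kcal/mol at ωB97X-D/6-311+G(d,p) and 24.1 kcal/mol at ωB97M-V/def2-TZVP. The gap between each level and the one that produced the geometries is a number of its own. Going from B3LYP-D3(BJ)/def2-SVP to M06-2X/def2-TZVP//B3LYP-D3(BJ)/def2-SVP, in electronic energy in the gas phase, raises the barrier, counted from the reactant at its lowest located minimum, by 4.1 kcal/mol. In the same comparison, going from B3LYP-D3(BJ)/def2-SVP to PBE0-D3(BJ)/def2-SVP//B3LYP-D3(BJ)/def2-SVP, in electronic energy in the gas phase, raises the barrier, counted from the reactant at its lowest located minimum, by 2.9 kcal/mol. Likewise, going from B3LYP-D3(BJ)/def2-SVP to ωB97X-D/6-311+G(d,p)//B3LYP-D3(BJ)/def2-SVP, in electronic energy in the gas phase, raises the barrier, counted from the reactant at its lowest located minimum, by 4.8 kcal/mol.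

Two solvents remain, each treated with two continuum models. Going from the gas phase to a conductor-like polarizable continuum model of acetonitrile at B3LYP-D3(BJ)/def2-SVP, in electronic energy, raises the barrier, counted from the reactant at its lowest located minimum, by 1.5 kcal/mol. With the second model of that solvent, going from the gas phase to the SMD (solvation model based on density) continuum model of acetonitrile at B3LYP-D3(BJ)/def2-SVP, in electronic energy, raises the barrier, counted from the reactant at its lowest located minimum, by 1.9 kcal/mol. With the other solvent, going from the gas phase to a conductor-like polarizable continuum model of toluene at B3LYP-D3(BJ)/def2-SVP, in electronic energy, moves the barrier, counted from the reactant at its lowest located minimum, by 0.8 kcal/mol, which counts as about the same. In its second model, going from the gas phase to the SMD (solvation model based on density) continuum model of toluene at B3LYP-D3(BJ)/def2-SVP, in electronic energy, raises the barrier, counted from the reactant at its lowest located minimum, by 1.3 kcal/mol.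

Where does the step lead? The step has a reaction energy of -2.9 kcal/mol in electronic energy between the minima at the two ends of the path at B3LYP-D3(BJ)/def2-SVP in the gas phase. The step shows a reaction energy of 1.3 kcal/mol in electronic energy between the minima at the two ends of the path at ωB97M-V/def2-TZVP//B3LYP-D3(BJ)/def2-SVP in the gas phase.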